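`[CH3:3][c:7]1nn(C(C)(C)C)[cH:6][c:5]1-[c:4]1[c:2](Oc2c(Cl)cc(c(c2)F)S(Nc2nncs2)(=O)=O)ccc(Cl)[cH:1]1` is compound P. Start at the tertiary butyl group, which sits on a nitrogen of a five-membered ring holding two adjacent nitrogens. Walking round that ring from the second nitrogen, one meets C7, then C5, from which the single bond C5-C4 leads to a benzene ring carrying a chlorine. Past that benzene ring, an aryl ether link reaches a second benzene ring with chlorine, fluorine and a sulfonamide, and the sulfonamide nitrogen ends in a five-membered ring with two nitrogens and one sulfur. The step, each time, is a turn about the bond between two aromatic rings, through the plane. Next to the axis of compound P, C2 bears an ether oxygen, C1 bears a hydrogen, C7 bears a methyl group and C6 bears a hydrogen. A neural network potential named OrbMol v2 produced both geometries and energies.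

`c1c2c([cH:13][c:10]([c:14]1[CH3:9])-[c:15]1[cH:16]c(OCC(O)=O)cc[c:11]1OC(F)(F)F)N(C(=O)CC2(C)C)CC` is compound Q. Start at the ethyl group on the lactam nitrogen. The six-membered lactam ring holds a carbon with two methyl groups and is fused to a benzene ring, and C10 of that benzene ring is bonded to C15 of a second benzene ring. This second ring carries a trifluoromethoxy group and an oxyacetic acid chain. Next to the axis of compound Q, C14 bears a methyl group, C13 bears a hydrogen, C11 bears an ether oxygen and C16 bears a hydrogen.

`c1ccccc1S(c1n[cH:19][c:21]([n:18]1C)-[c:23]1[cH:24]ccc[c:22]1[O:17]CCC=C)(=O)=O` is compound R. Start at the terminal alkene of a butenyl chain, which runs through O17 to C22 of a benzene ring. The neighbouring C23 is bonded to C21 of a five-membered imidazole ring, and that imidazole also carries a phenylsulfonyl group. Around C23-C21 of compound R, C24 bears a hydrogen, C22 bears an ether oxygen, C19 bears a hydrogen and N18 bears a methyl group.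

How do the barriers of these three molecules rank? The potential approximates ωB97M-V with def2-TZVPD. Compound P goes first, with its ether link on the benzene side of the moving bond. At the top C7 of compound P faces C1 and C6 faces C2. The twist about C5-C4 of compound P reads 1° at the top, against about 35° at the outset and about 35° at the finish. On the edge where C7 of compound P faces C1, the closest contact at the top is H3···H1 at 2.13 Å. Gas-phase electronic energy is meant, measured from the starting minimum. The calculation returns a 1.6 kcal/mol barrier for compound P. Each barrier comes from one starting conformer only. End minus start of compound P is 0.1 kcal/mol, too little to call one the lower.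

Compound R comes next, and here one side of the moving bond is the imidazole with its two nitrogens. In the flat form of compound R C22 lines up with C19, and C24 with N18. The twist of one ring against the other of compound R is about 60° at the outset, 1° at the top and about 50° at the finish. Where C22 of compound R passes C19, the nearest approach is O17···H19 at 2.16 Å. This step requires a climb of 8.3 kcal/mol to the saddle point for compound R. The step of compound R ends 2.9 kcal/mol above its start.

Compound Q comes last, with a benzene ring on each side of the moving bond. At the top C14 of compound Q faces C16 and C13 faces C11. The twist of one ring against the other of compound Q goes from about 65° at the outset to 3° at the top and to about 65° at the finish. Where C14 of compound Q passes C16, H9···H16 closes to 1.87 Å at the top. The same treatment gives a 13.4 kcal/mol barrier for compound Q. One saddle point was located in each molecule, and others may exist. The end of compound Q lies at 0.3 kcal/mol against the start, which counts as level. The barriers rise in the order compound P, compound R, compound Q. The three skeletons carry different rings and different chains on each side of the moving bond. These are different molecules, so a gap in barrier need not come from the axis alone.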